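`C1CC([CH2:7]/[CH:9]=[CH:1]\[CH:5]=[CH:6]/[CH:3]=[CH2:8])C1>>C1CC(/[CH:7]=[CH:9]/[CH:1]=[CH:5]\[CH:6]=[CH:3]/[CH3:8])C1`

`Fc1cc(F)cc([CH2:7]/[CH:9]=[CH:1]\[CH:5]=[CH:6]/[CH:3]=[CH2:8])c1>>Fc1cc(F)cc(/[CH:7]=[CH:9]/[CH:1]=[CH:5]\[CH:6]=[CH:3]/[CH3:8])c1`

Taken from left to right as drawn, the one reaction is a [1,7]-sigmatropic hydrogen shift and so is the other.

The single change between the two structures is the group on C7: the cyclobutyl member bears a cyclobutyl group there, the 3,5-difluorophenyl member a 3,5-difluorophenyl group. The cyclobutyl group is a saturated ring of four carbon atoms; the 3,5-difluorophenyl group is a benzene ring with two fluorine atoms. Each is joined to the chain through one ring carbon. On the left-hand side of each reaction stands a chain of seven carbon atoms, running C7, C9, C1, C5, C6, C3, C8, in which C7 is a saturated carbon bearing H7 and the group, and C8 is a methylene end. On the right-hand side stands an isomer in which C8 is a methyl end bearing the former H7. In both reactions H7-C8 forms and H7-C7 breaks. C7-C9 rises to a double bond, C1-C5 rises to a double bond and C6-C3 rises to a double bond; C9-C1 drops to a single bond, C5-C6 drops to a single bond and C3-C8 drops to a single bond. The changed group sits on C7 on both sides, directly on an atom whose bonds change, and C8 lies at the opposite end of the chain from it.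

Reactants and products keep the structures optimised at B3LYP-D3(BJ)/def2-SVP, at whichever level their energy is computed; two reaction energies within 1.0 kcal/mol of each other are too close to call; otherwise the more negative one is named as the lower; right-hand side less left-hand side, taken between the reactant and the product, each at its lowest located minimum: that is either member's reaction energy; the reaction energies compared are electronic ones, for the gas phase. The cyclobutyl member has a reaction energy of -3.4 kcal/mol at B3LYP-D3(BJ)/def2-SVP, the 3,5-difluorophenyl member one of -7.7 kcal/mol: the 3,5-difluorophenyl member is lower in reaction energy by 4.3 kcal/mol. At ωB97M-V/def2-TZVP, -2.7 kcal/mol is computed as the reaction energy of the cyclobutyl member, -4.6 kcal/mol as that of the 3,5-difluorophenyl member; the two differ by 1.9 kcal/mol, with the 3,5-difluorophenyl member the lower. On paper, the 3,5-difluorophenyl member's reaction forwards and the cyclobutyl member's backwards add up to an exchange, whose energy is the 3,5-difluorophenyl member's reaction energy less the cyclobutyl member's. Between B3LYP-D3(BJ)/def2-SVP and ωB97M-V/def2-TZVP the shifts in reaction energy are +0.7 kcal/mol for the cyclobutyl member, +3.1 kcal/mol for the 3,5-difluorophenyl member; that takes the difference from -4.3 kcal/mol to -1.9 kcal/mol: a change of 2.4 kcal/mol. For this class the count runs over 164 pairs, which draw on 66 reactions: a reaction energy shifts by 0.7 kcal/mol in the median, a difference by 1.2 kcal/mol (sizes only); eight in ten differences change by 2.3 kcal/mol at most; a lower member can be named at B3LYP-D3(BJ)/def2-SVP in 96 pairs: at ωB97M-V/def2-TZVP the same member is lower in 80, the other in none, and the call is too close in 16; that count includes this pair. In the case of one more pair from this class, carry the difference at B3LYP-D3(BJ)/def2-SVP over unchanged; eight times out of ten the difference at ωB97M-V/def2-TZVP lies within 2.3 kcal/mol of that; of the 96 ranked pairs the ranking survives in 80; in this class one reaction energy alone shifts no more than a difference changes: 0.7 kcal/mol against 1.2 kcal/mol in the median; the counts compare one setting with the other and give no verdict on either level. Carried over unchanged, this pair's difference would be off by 2.4 kcal/mol, outside the 2.3 kcal/mol allowed; at B3LYP-D3(BJ)/def2-SVP as at ωB97M-V/def2-TZVP, the lower reaction energy belongs to the 3,5-difluorophenyl member.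

How often such an estimate holds was counted on some computed cases of the class; for further cases it may hold less often.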